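`CC(C)(C)[CH:9]=[C:7]=O.FC=[C:8]=[O:6]`

A tert-butyl group and a hydrogen sit on C9, the terminal carbon of one ketene. Next to C9 stands C7, the central carbon of the same molecule, which bears an oxygen and no other substituent. The other ketene has a fluorine and a hydrogen on its terminal carbon, which carries no label; next to that carbon stands C8, its central carbon, and C8 bears O6. The step as drawn is `CC(C)(C)[CH:9]=[C:7]=O.FC=[C:8]=[O:6]>>CC(C)(C)[C@H:9]1[C:7](=O)[O:6]/[C:8]1=C/F`. The step drawn here, read from left to right, is a [2+2] cycloaddition of two ketenes to a 4-alkylidene beta-lactone (the diketene type). Each of the two molecules is a chain of three atoms joined by two cumulated double bonds. In the tert-butyl ketene the chain runs from C9 through C7 to the oxygen; in the fluorine-bearing ketene it runs from the carbon with the fluorine through C8 to O6. C9-C8 forms between the terminal carbon of the tert-butyl ketene and the central carbon of the fluorine-bearing ketene. C7-O6 forms between the central carbon of the tert-butyl ketene and the oxygen of the fluorine-bearing ketene. Two bonds thus form, and none breaks. C9-C7 drops to a single bond, and C8-O6 drops to a single bond. The carbonyl group at C7 stays as drawn, and C8 carries a carbon-carbon double bond on both sides of the arrow. The product holds a four-membered ring. Going round it, C9 is joined to C7, C7 to O6, O6 to C8 and C8 back to C9. C9 bears the tert-butyl group and the hydrogen in the product, stands between C7 and C8, and is drawn as a stereocentre. C7 is the carbonyl carbon of the lactone, and O6 is the ring oxygen, bonded to the two carbons C7 and C8. C8 carries the double bond out of the ring, to the carbon that bears the fluorine and a hydrogen. The tert-butyl group thus stands on a ring carbon, and the fluorine stands outside the ring, one carbon away from C8. No hydrogen moves, and every atom of both ketenes is found in the product. Counted from the complex of the two partners, the energies are electronic, at B3LYP-D3(BJ)/def2-SVP in the gas phase; how far a bond has come is measured by the share made of its change in Wiberg bond order from end to end of the path. 13.0 kcal/mol up to the saddle point, -37.5 kcal/mol from end to end of the path. The saddle point in numbers: C9-C8 1.75 Å (bond order 0.62) and C7-O6 2.49 Å (bond order 0.11). 36%: so far, on the mean, the two forming bonds have come at the saddle point; over 251 steps of the class, computed alike, the median is 33%, and the middle eight tenths run from 26% to 44%: this step lies inside that span. Of these steps the half with a reaction energy of -30.8 kcal/mol or under has its saddle points at a median of 28%, the other half at 39%: in this class the bonds have come less far at the saddle points of the more downhill steps; this step is of the more downhill half. Beside two other classes computed alike, from the most downhill on, each with its median reaction energy and the median of how far the bonds have come at its saddle points: 166 steps of the kind an intramolecular Diels-Alder reaction: -36.3 kcal/mol, 35%; this step's own class, 251 steps: -30.8 kcal/mol, 33%; 143 steps of the kind a [2+2] cycloreversion of a beta-lactone to a ketene and a carbonyl compound: +25.4 kcal/mol, 62%. Over the steps of this step's class the bond in C9-C8's place is the further along at the saddle point in 97 of every 100, the one in C7-O6's place in 0; in 3 the two are level or no call can be made; in this step C9-C8 is the further along. Within 11 points of the median of this step's class: there lie eight of ten or more of its steps, and so much a next step of the class has to allow for; less far the more downhill that next step is.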